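Start with the bonds that have to be made and broken, by their atom labels, and read them off the reaction as drawn: `COC(=O)[C:9]1=[CH:7][C@@H:4]2[C@@H](CO)[C@H](C)[C@H:1]1[O:2][C:8]2=O>>COC(=O)[C:9]1=[CH:1][C@@H](C)[C@H](CO)[CH:4]=[CH:7]1.O=[C:8]=[O:2]`. The step drawn here, read from left to right, is a retro-Diels-Alder loss of carbon dioxide from the bicyclic adduct of a 2-pyrone and an alkene.

What has to go? C4-C8 breaks, and C1-O2 breaks. What is new on the product side? You will find no pair of atoms joined there that stood apart in the adduct; the new double bonds lie between atoms that were already linked. C4-C7 rises to a double bond, and C9-C1 rises to a double bond, while C7-C9 drops to a single bond. O2-C8 also rises to a double bond.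

What is the molecule on the left? It is a carbon ring of six members, spanned across the ring by a lactone bridge of one oxygen and one carbonyl carbon. Now take the reacting atoms one at a time. C1 carries O2 and one hydrogen, and C4 carries C8 and one hydrogen. C8 bears a further oxygen through a double bond. C9 carries the methyl ester group. Next to C1 stands the ring carbon with the methyl group, next to C4 the ring carbon with the hydroxymethyl group, and these two ring carbons are bonded to each other.

And on the right? One product is a cyclohexadiene, a ring of six carbons with a methyl ester group on one of them. The other is carbon dioxide, with C8 between O2 and the oxygen of the old carbonyl group.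

A reaction energy is the difference between the separate, relaxed molecules of the two sides; only the level of the energy changes: the geometries are those of B3LYP-D3(BJ)/def2-SVP; all energies are electronic energies in the gas phase. This step's reaction energy reads 1.3 kcal/mol at B3LYP-D3(BJ)/def2-SVP and 1.0 kcal/mol at ωB97M-V/def2-TZVP: the reaction energy shifts by -0.3 kcal/mol. For this class (384 counted steps), the median shift is +1.5 kcal/mol and eight of ten fall between +0.7 kcal/mol and +2.7 kcal/mol; this step, one of those counted, lies under that span. For a further step of this class, add 1.5 kcal/mol to the value at B3LYP-D3(BJ)/def2-SVP, and the result estimates its reaction energy at ωB97M-V/def2-TZVP; the margin is 1.2 kcal/mol, as far as that span reaches from the median; the margin tells how well the one level can stand in for the other in this class, not how accurate either is. On this step: 1.3 kcal/mol plus 1.5 kcal/mol gives 2.8 kcal/mol, against 1.0 kcal/mol at ωB97M-V/def2-TZVP; 1.8 kcal/mol apart, outside the margin.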